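In `CO/[CH:6]=[CH:4]/[CH:7]=[CH2:5].O=C[C:1]#[C:2]c1ccccc1>>CO[C@H:6]1[CH:4]=[CH:7][CH2:5][C:2](c2ccccc2)=[C:1]1C=O`, a methoxy group sits on C6, at one end of the four-carbon chain, and the other end, C5, is a methylene carrying no substituent. C4 and C7 lie between them, each with one hydrogen. On the alkyne, C1 carries the aldehyde group and C2 carries the phenyl ring, so both alkyne carbons bear a substituent. Read from the drawing, C5-C2 and C6-C1 are the two bonds that form. The carbon with the methoxy group thus becomes a ring neighbour of the carbon with the aldehyde group, and the carbon with the phenyl ring becomes a ring neighbour of the methylene. In the same step, C5-C7 and C4-C6 each drop to a single bond and C7-C4 rises to a double bond, while C2-C1, a triple bond on the left, is a double bond on the right.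

The saddle point and the minima on both sides were optimised at B3LYP-D3(BJ)/def2-SVP in the gas phase; every other level here is a single point on those structures. At the saddle point the reacting atoms form a ring of six atoms. The step drawn here, read from left to right, is a Diels-Alder reaction with an alkyne as the dienophile. Turning an acyl group about its bond to the alkyne carbon can give more than one saddle point, and only one of them is given here, so its barrier is not shown to be the lowest; a check of eight reactions of amide, aldehyde, trifluoromethyl ketone and diester alkynes (b3lyp-d3bj with def2-svp, up to five starts each) found two to four, the two lowest about the same in height on six, close on two.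

How high does the saddle point stand above the two separate molecules at the level of the geometry? What does each other level give for that same saddle point? How large is the reaction energy at each level? Energies are given in electronic energy at B3LYP-D3(BJ)/def2-SVP in the gas phase and a barrier is counted from the separated molecules, unless something else is named. For the level of the geometry, the calculation gives a barrier that comes to 11.7 kcal/mol above the separated molecules, in electronic energy at B3LYP-D3(BJ)/def2-SVP in the gas phase. The first single point keeps the basis set of that level and returns a barrier that comes to 21.9 kcal/mol above the separated molecules, in electronic energy at B3LYP/def2-SVP//B3LYP-D3(BJ)/def2-SVP in the gas phase. The next single point yields a barrier that comes to 12.8 kcal/mol above the separated molecules, in electronic energy at PBE0-D3(BJ)/def2-TZVP//B3LYP-D3(BJ)/def2-SVP in the gas phase. The remaining two share a functional and differ in basis set. One of them has a barrier that comes to 16.2 kcal/mol above the separated molecules, in electronic energy at ωB97X-D/def2-SVP//B3LYP-D3(BJ)/def2-SVP in the gas phase. The other has a barrier that comes to 19.4 kcal/mol above the separated molecules, in electronic energy at ωB97X-D/def2-TZVP//B3LYP-D3(BJ)/def2-SVP in the gas phase.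

Now the energy between the two sides of the step. The level of the geometry gives a -57.8 kcal/mol reaction energy between the separate, relaxed molecules of the two sides, in electronic energy at B3LYP-D3(BJ)/def2-SVP in the gas phase. The first single point returns a -46.8 kcal/mol reaction energy between the separate, relaxed molecules of the two sides, in electronic energy at B3LYP/def2-SVP//B3LYP-D3(BJ)/def2-SVP in the gas phase. The next one yields a -60.9 kcal/mol reaction energy between the separate, relaxed molecules of the two sides, in electronic energy at PBE0-D3(BJ)/def2-TZVP//B3LYP-D3(BJ)/def2-SVP in the gas phase. Of the final pair, one has a -64.3 kcal/mol reaction energy between the separate, relaxed molecules of the two sides, in electronic energy at ωB97X-D/def2-SVP//B3LYP-D3(BJ)/def2-SVP in the gas phase. The other has a -57.0 kcal/mol reaction energy between the separate, relaxed molecules of the two sides, in electronic energy at ωB97X-D/def2-TZVP//B3LYP-D3(BJ)/def2-SVP in the gas phase.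

How far does each barrier lie from that of the level of the geometry? The levels keep the same order here. For the first single point, with B3LYP-D3(BJ)/def2-SVP as the reference, B3LYP/def2-SVP//B3LYP-D3(BJ)/def2-SVP gives a barrier, counted from the separated molecules, that is 10.2 kcal/mol higher, in electronic energy in the gas phase. For the second, with B3LYP-D3(BJ)/def2-SVP as the reference, PBE0-D3(BJ)/def2-TZVP//B3LYP-D3(BJ)/def2-SVP gives a barrier, counted from the separated molecules, that is 1.1 kcal/mol higher, in electronic energy in the gas phase. For the third, with B3LYP-D3(BJ)/def2-SVP as the reference, ωB97X-D/def2-SVP//B3LYP-D3(BJ)/def2-SVP gives a barrier, counted from the separated molecules, that is 4.5 kcal/mol higher, in electronic energy in the gas phase. Finally, with B3LYP-D3(BJ)/def2-SVP as the reference, ωB97X-D/def2-TZVP//B3LYP-D3(BJ)/def2-SVP gives a barrier, counted from the separated molecules, that is 7.7 kcal/mol higher, in electronic energy in the gas phase.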